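`[cH:7]1[cH:9][cH:4][n:6][n:10][cH:3]1.CC(C)(C)/[CH:1]=[CH:11]/[N+](=O)[O-]>>CC(C)(C)[C@H:1]1[C@@H:4]2[CH:9]=[CH:7][C@@H:3]([N:10]=[N:6]2)[C@@H:11]1[N+](=O)[O-]`

`[cH:7]1[cH:9][cH:4][n:6][n:10][cH:3]1.CC/[CH:1]=[CH:11]/[N+](=O)[O-]>>CC[C@@H:1]1[C@H:4]2[CH:9]=[CH:7][C@H:3]([N:10]=[N:6]2)[C@H:11]1[N+](=O)[O-]`

The two reactions shown share their class: either one, taken from left to right as drawn, is a Diels-Alder reaction of an azine with an alkene or allene.

The single change between the two structures is the group on C1: tert-butyl in the tert-butyl member, ethyl in the ethyl member. On the left-hand side of each reaction stand two molecules. One is the same in both members: a six-membered ring whose atoms run C7, C9, C4, N6, N10, C3, with the two nitrogens adjacent. The other is an alkene with C1 and C11 as its double-bonded carbons, the nitro group on C11 and the varied group on C1. On the right-hand side stands one bicyclic molecule, in which C3 and C4 are the bridgeheads, joined by three links: C7 and C9, N6 and N10, C1 and C11. Two bonds form in both members, C4-C1 and C3-C11, and no bond is gone. C1-C11 drops to a single bond. C4-N6, N10-C3, C9-C4 and C7-C3 are ring bonds on the left-hand side, and each drops to a single bond. N6-N10 rises to a double bond, and so does C7-C9. On each side the varied group stands on C1, itself an atom whose bonds change: an alkene carbon on the left-hand side, on the right-hand side a ring carbon bonded to C4 and C11.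

One definition serves both members: right-hand side less left-hand side, taken between the separate, relaxed molecules of the two sides; two reaction energies within 1.0 kcal/mol of each other are too close to call; otherwise the more negative one is named as the lower; only the level changes; the reaction energies stay electronic and in the gas phase; the four numbers rest on the structures optimised at B3LYP-D3(BJ)/def2-SVP.

At M06-2X/def2-TZVP the tert-butyl member shows a reaction energy of -7.6 kcal/mol, the ethyl member one of -8.7 kcal/mol; the two differ by 1.1 kcal/mol, with the ethyl member the lower.

The reaction energies at ωB97M-V/def2-TZVP are -11.3 kcal/mol (the tert-butyl member) and -12.2 kcal/mol (the ethyl member); neither is named as the lower, since 0.9 kcal/mol is too close to call.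

On paper, the ethyl member's reaction forwards and the tert-butyl member's backwards add up to an exchange, whose energy is the ethyl member's reaction energy less the tert-butyl member's.

Putting ωB97M-V/def2-TZVP in place of M06-2X/def2-TZVP shifts the tert-butyl member's reaction energy by -3.7 kcal/mol and the ethyl member's by -3.5 kcal/mol; the difference between the two changes by 0.2 kcal/mol, from -1.1 kcal/mol to -0.9 kcal/mol.

For 319 counted pairs from 277 reactions of the class, by size, reaction energies shift by 2.9 kcal/mol in the median and differences change by 0.3 kcal/mol; eight in ten differences change by no more than 0.7 kcal/mol; 234 pairs can be ranked at M06-2X/def2-TZVP, and at ωB97M-V/def2-TZVP the ranking is unchanged in 206, reversed in none and lost, as too close, in 28; this pair is one of the pairs counted for the class.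

Looking ahead to the next pair of this class, the difference at M06-2X/def2-TZVP is kept as the estimate at ωB97M-V/def2-TZVP, with 0.7 kcal/mol either way covering eight cases out of ten; in 206 of the 234 ranked pairs the lower member stays the same; one reaction energy alone shifts by 2.9 kcal/mol in the median, at least double the 0.3 kcal/mol of a difference; the 0.7 kcal/mol reflects how the differences scatter, not how accurate either level is.

Held against that rule, this pair's difference changes by 0.2 kcal/mol, within the rule's 0.7 kcal/mol; and a ranking is possible at M06-2X/def2-TZVP (the ethyl member lower) but not at ωB97M-V/def2-TZVP.

How often such an estimate holds was counted on some computed cases of the class; for further cases it may hold less often.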